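Let us put the two reactants side by side on the board: `C[N:3](C)/[C:1](O)=[N:2]\[CH3:5]` and `C#C/[C:1](=[N:2]/[CH3:5])[N:3](C)C`. In both, C1 sits in the middle, double-bonded to N2 and single-bonded to N3. N2 bears the methyl carbon C5, and N3 bears two methyl groups of its own. The one thing we change is the third group on C1: a hydroxy group in one member, an ethynyl group in the other. C1 is itself a reacting atom, and the varied group sits directly on it.

What has to happen can be read off the drawings. C5-N3 forms, C5-N2 breaks, N3-C1 breaks. The four atoms C1, N2, C5 and N3 make a ring of four at the transition state. The products are `CN(C)C` in both members, next to `N#CO` or `C#CC#N`.

What would one expect from the structures alone? The forecaster reasoned that the oxygen lone pair would compete with N3 for donation into the unit of C1 and N2, and that this would weaken N3-C1 and leave N3 with a lone pair ready to take up C5. It reasoned also that the hydroxy group would support positive character growing on C1. The forecaster thought the ethynyl group would do neither, and that N3 would need to be pulled out of its delocalisation at extra cost. It therefore expected the hydroxy member to have the lower barrier by a clear gap.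

Now we need energies, and a word on convention: what follows is electronic energy at B3LYP-D3/TZVP in the gas phase wherever nothing else is named, with each barrier counted from the reactant as the data set optimised it on its own. The energies are the RGD1 data set's own, at B3LYP-D3/TZVP; the set assigned each saddle point to its reaction with a trained classifier and reports no path followed from any of them at a DFT level; bond orders and charges are ours, at B3LYP-D3(BJ)/def2-SVP on the data set's geometries.

On which member comes out below the other: the blind forecast that the hydroxy member would have the lower barrier does not hold: the barrier in electronic energy at B3LYP-D3/TZVP in the gas phase (above the reactant as the data set optimised it on its own) for the ethynyl member, 76.0 kcal/mol, is lower than that for the hydroxy member, 84.2 kcal/mol. The calculation gives the difference plainly: the barrier in electronic energy at B3LYP-D3/TZVP in the gas phase (above the reactant as the data set optimised it on its own) of the ethynyl member lies 8.2 kcal/mol below that of the hydroxy member. On the size of that gap: the blind forecast of 6.0 kcal/mol for the gap by which the hydroxy member would lie below the other, both barriers taken in electronic energy at B3LYP-D3/TZVP in the gas phase (above the reactant as the data set optimised it on its own), came out 14.2 kcal/mol too large.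

Next we look at each saddle point, and for that we note that bond orders are Wiberg bond orders in the IAO basis and charges are IAO charges, at B3LYP-D3(BJ)/def2-SVP on the data set's geometries. The group stands on C1. The bond to ask about is N3-C1. In one member, C5-N2 is further along than N3-C1 at the transition state of the hydroxy member, and at the transition state of the hydroxy member, C5-N2 is further along than C5-N3. In the other, at the transition state of the ethynyl member, N3-C1 is less advanced than C5-N2, and at the transition state of the ethynyl member, N3-C1 is less advanced than C5-N3. On how evenly the bonds change, the calculation gives that the synchronicity at the transition state of the ethynyl member, 0.66, is smaller than that at the transition state of the hydroxy member, 0.73. On position, the transition state is early in both members, and the two members are about the same in the mean share of their change in bond order that the three forming and breaking bonds have made and the charge on N3, all at the transition state.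

Then the atom that carries the varied group: the calculation finds that the charge on C1 at the transition state of the hydroxy member, 0.33 e, is more positive than that at the transition state of the ethynyl member, 0.16 e. The migrating carbon shows -0.26 e on C5 at the transition state of the hydroxy member and -0.28 e on C5 at the transition state of the ethynyl member.

For the product side, the calculation gives that the reaction energy in electronic energy at B3LYP-D3/TZVP in the gas phase (between the molecules of the two sides, each as the data set optimised it on its own) for the hydroxy member, 26.7 kcal/mol, is higher than that for the ethynyl member, 4.7 kcal/mol.

What about the charge on N2 at the transition state?

In this pair the lower barrier in electronic energy at B3LYP-D3/TZVP in the gas phase goes with the less negative charge on N2 at the transition state.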